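A: In `c1coc(/[CH:3]=[CH:11]/[CH:2]=[CH:6]\[CH:4]=[CH:9]/[CH:5]=[CH2:10])c1>>c1coc([C@@H:3]2[CH2:10]\[CH:5]=[CH:9]/[CH:4]=[CH:6]\[CH:2]=[CH:11]/2)c1` one bond has to be made, C10-C3, and none has to be broken outright.

B: What becomes of the double bonds of the chain?

A: Read them off the two drawings. C11-C3, C6-C2, C9-C4 and C10-C5 each drop to a single bond. C2-C11, C4-C6 and C5-C9 each rise to a double bond.

B: And the two ends of the chain, where the new bond has to close?

A: C3 carries the furan ring and one hydrogen in the chain. In the product it holds a hydrogen, the furan ring, C10 and C11. C10 starts as a methylene end bonded to C5 and ends up with two hydrogens, C5 and C3.

B: Which atoms lie between those two ends?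

A: Along the chain C3 is joined to C11, C11 to C2, C2 to C6, C6 to C4, C4 to C9, C9 to C5 and C5 to C10, and these links all stay in the product ring.

B: What size of ring does that leave?

A: The drawn product has an eight-membered ring of carbon atoms, and the furan ring stands on it as a substituent, drawn alike on both sides.

B: What class of step is this, then?

A: As drawn, from left to right, this step is an 8 pi electrocyclic ring closure of an octatetraene. The true barrier would be counted from the lowest conformer of the tetraene; the reactant end of the computed path is a coiled form of the chain that lies above that conformer, so a height counted from that end, like the barriers given here, is smaller and is not the barrier of the reaction.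

B: Before any number, I want the terms they come in.

A: The setting, unless another is named: electronic energy, B3LYP-D3(BJ)/def2-SVP, the gas phase, with a barrier measured from the minimum at the reactant end of the path. By bond order is meant the Wiberg bond order in the IAO basis, by charge the IAO charge. The path has a single stage.

B: Where does the transition state lie?

A: The transition state is reached at 49% of the stretch of the path in which the bonds change.

B: What do C3 and C10 show at that point?

A: 49% of the way along the stretch of the path in which the bonds change, the electronic energy at B3LYP-D3(BJ)/def2-SVP in the gas phase lies 3.5 kcal/mol above the minimum at the reactant end of the path; C10-C3 measures 2.23 Å (bond order 0.35).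

B: How high is the barrier?

A: The climb comes out as a barrier of 3.5 kcal/mol at B3LYP-D3(BJ)/def2-SVP in the gas phase, in electronic energy, above the minimum at the reactant end of the path. Beside it stands a barrier of 6.4 kcal/mol at ωB97M-V/def2-TZVP//B3LYP-D3(BJ)/def2-SVP in the gas phase, in electronic energy, above the minimum at the reactant end of the path.

B: How far has C10-C3 changed at the transition state?

A: At the transition state the forming bond stands at 35% of its change in bond order; under 40% counts as early and over 60% as late, so it is early; the per cent of the stretch measures something else, the place on the way.

B: And at what place on the way is C10-C3 half changed?

A: C10-C3 is half changed at 60% of the stretch of the path in which the bonds change.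

B: Next point, then. The atoms to watch are still C3 and C10.

A: 77% of the way along the stretch of the path in which the bonds change, the electronic energy at B3LYP-D3(BJ)/def2-SVP in the gas phase lies 0.0 kcal/mol above the minimum at the reactant end of the path; C10-C3 measures 1.93 Å (bond order 0.68). At 77% of that stretch the path is not yet at its end: the energy there lies 9.3 kcal/mol above the minimum at the product end of the path. For the step the calculation finds a reaction energy of -9.3 kcal/mol at B3LYP-D3(BJ)/def2-SVP in the gas phase, in electronic energy, between the minima at the two ends of the path.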